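Bonds to make in `[CH:5]#[N+:6][NH-:7].CC(=O)O[C:2]1=[CH:8]CCC1>>CC(=O)O[C@:2]12CCC[C@H:8]1[NH:7][N:6]=[CH:5]2`: C5-C2 and N7-C8; none to break. As drawn, from left to right, this step is a 1,3-dipolar cycloaddition of a nitrile imine to an alkene. The nitrile imine `[CH:5]#[N+:6][NH-:7]` is a chain of three atoms with N6 in the middle: C5 carries one hydrogen and is triply bonded to N6, N6 bears the formal plus charge, and N7 carries one hydrogen and the formal minus charge. The alkene `CC(=O)O[C:2]1=[CH:8]CCC1` is a cyclopentene, with its double bond between C2 and C8. C2 carries an acetoxy group, bonded through oxygen, and C8 carries one hydrogen. C2-C8 drops to a single bond. C5-N6 is drawn triple in the reactant and double in the product, and both formal charges are gone in `CC(=O)O[C@@:2]12[CH:5]=[N:6][NH:7][C@@H:8]1CCC2`. The new ring there has five members, C2, C5, N6, N7 and C8, and it shares C2-C8 with the carbocycle. C2 and C8 are both stereocentres as drawn. Each barrier stands above the separated molecules; the geometries are those optimised in the gas phase, and a solvent model enters by single-point energies on them; one level serves throughout, B3LYP-D3(BJ)/def2-SVP, and the energies are electronic. The barrier of this step is 4.8 kcal/mol in the gas phase, 6.6 kcal/mol in a conductor-like polarizable continuum model of toluene; the shift with the change of medium is +1.8 kcal/mol. Across the 217 steps counted in this class, the barrier shifts by a median of +1.2 kcal/mol, in eight of ten steps by +0.8 kcal/mol to +1.7 kcal/mol; this step belongs to those counted and lies above that span. As for a further step of this class, the estimate of the barrier in the conductor-like model of toluene is the value in the gas phase plus 1.2 kcal/mol, in most cases within 0.5 kcal/mol, the span's greatest distance from the median; such a margin leaves the continuum model's own error aside. Carried out on this step, the rule gives 4.8 kcal/mol plus 1.2 kcal/mol, that is 6.0 kcal/mol, and the calculation in the conductor-like model of toluene has 6.6 kcal/mol, so that 0.6 kcal/mol lies between the two, outside the margin; with nothing added the gap would be 1.8 kcal/mol.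

How often such an estimate holds was counted on some computed cases of the class; for further cases it may hold less often.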